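I start with the drawing: `C[C:2](=[CH2:8])[C:7](F)=[CH2:3].Fc1ccccc1C[CH:5]=[O:4]>>C[C:2]1=[C:7](F)[CH2:3][C@H:5](Cc2ccccc2F)[O:4][CH2:8]1`. C2 carries a methyl group. C7 carries a fluorine. C8 and C3 are methylene ends. C2 and C7 are joined by a single bond, so I have a four-carbon chain with a double bond at each end. On the other side, C5 is an aldehyde carbon, double-bonded to O4. It carries a benzyl group with a fluorine on its ring.

As drawn, from left to right, this step is a hetero-Diels-Alder reaction of a diene with a heterodienophile.

Now the bonds, one at a time. C3-C5 forms. C8-O4 forms. C5-O4 drops to a single bond. C3-C7 drops to a single bond. C2-C8 drops to a single bond. C7-C2 rises to a double bond. That closes a ring of six atoms, one of them O4. The methyl group and the fluorine end up on the ring double bond. The transition state is endo, and its reacting atoms form a ring of six atoms.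

How high should the climb be? The forecaster reasoned that an aldehyde with nothing to activate it is a poor partner. It expected a barrier considerably higher than for a carbon-carbon partner.

And the energy of the whole step? The forecaster reasoned that two pi bonds are traded for two single bonds. It thought that breaking the carbon-oxygen pi bond would cost more than breaking a carbon-carbon one. It expected the new carbon-oxygen single bond to compensate only in part. That should leave a clearly downhill but moderate reaction energy.

Now I commit to a frame. Unless the sentence names something else, read every energy as electronic energy at ωB97M-V/def2-TZVP on geometries from B3LYP-D3(BJ)/def2-SVP in the gas phase and every barrier as measured from the separated molecules. For this saddle point the calculation gives a 24.5 kcal/mol barrier at ωB97M-V/def2-TZVP//B3LYP-D3(BJ)/def2-SVP in the gas phase, in electronic energy, above the separated molecules. The blind forecast of 27.0 kcal/mol for the barrier in electronic energy above the separated molecules at ωB97M-V/def2-TZVP//B3LYP-D3(BJ)/def2-SVP in the gas phase proved 2.5 kcal/mol too high.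

Next I keep the geometries and swap the energy method. With the saddle point and the minima on both sides kept as optimised at B3LYP-D3(BJ)/def2-SVP, the barrier in electronic energy above the separated molecules in the gas phase comes to 18.5 kcal/mol at B3LYP-D3(BJ)/def2-SVP, 17.5 kcal/mol at B3LYP-D3(BJ)/6-31G(d), 23.7 kcal/mol at ωB97X-D/6-311+G(d,p), 21.4 kcal/mol at ωB97X-D/def2-SVP and 24.5 kcal/mol at ωB97M-V/def2-TZVP. I check the offsets now. With B3LYP-D3(BJ)/def2-SVP as the reference, ωB97X-D/def2-SVP//B3LYP-D3(BJ)/def2-SVP gives a barrier, counted from the separated molecules, that is 2.9 kcal/mol higher, in electronic energy in the gas phase. I note the second offset too: with B3LYP-D3(BJ)/def2-SVP as the reference, ωB97X-D/6-311+G(d,p)//B3LYP-D3(BJ)/def2-SVP gives a barrier, counted from the separated molecules, that is 5.2 kcal/mol higher, in electronic energy in the gas phase.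

Last come the continuum media. In toluene, the barrier, counted from the separated molecules, moves by 0.8 kcal/mol on the way from the gas phase into the SMD (solvation model based on density) continuum model of toluene, at B3LYP-D3(BJ)/def2-SVP, in electronic energy: the two values count as about the same. In acetonitrile, the barrier, counted from the separated molecules, rises by 1.6 kcal/mol on the way from the gas phase into the SMD (solvation model based on density) continuum model of acetonitrile, at B3LYP-D3(BJ)/def2-SVP, in electronic energy. With the second acetonitrile model, the barrier, counted from the separated molecules, rises by 2.0 kcal/mol on the way from the gas phase into a conductor-like polarizable continuum model of acetonitrile, at B3LYP-D3(BJ)/def2-SVP, in electronic energy.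

Where does the step lead? The path ends at a -24.2 kcal/mol reaction energy at B3LYP-D3(BJ)/def2-SVP in the gas phase, in electronic energy, between the minima at the two ends of the path. The same two minima give a -25.2 kcal/mol reaction energy at ωB97M-V/def2-TZVP//B3LYP-D3(BJ)/def2-SVP in the gas phase, in electronic energy, between the minima at the two ends of the path. The separated sides give a -29.4 kcal/mol reaction energy at ωB97M-V/def2-TZVP//B3LYP-D3(BJ)/def2-SVP in the gas phase, in electronic energy, between the separate, relaxed molecules of the two sides. The blind forecast of -22.0 kcal/mol for the reaction energy in electronic energy between the separate, relaxed molecules of the two sides at ωB97M-V/def2-TZVP//B3LYP-D3(BJ)/def2-SVP in the gas phase proved 7.4 kcal/mol too high.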